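Here is the step on the board: `c12nn(nc1c(Cl)c(Cl)[c:9]([Cl:1])c2Cl)[C@H]1CCCO1.C[S-:4]>>[Cl-:1].Clc1c2nn(nc2c(Cl)[c:9](c1Cl)[S:4]C)[C@@H]1OCCC1`. On seeing these structures the forecaster thought that the negative charge arriving with the attack would spread over the ring carbons and into the electron-poor triazole ring. The step is an attack by an anion at a halogen-bearing aromatic carbon. Read the drawing with me. The substrate is a six-membered carbon ring bearing four chlorines, fused to a five-membered ring with three nitrogens. Two bonds change: C9-S4 forms and Cl1-C9 breaks.

What else went into the forecast? The forecaster reasoned that the three other chlorines would add strong inductive withdrawal, and it concluded that the substrate was highly activated. It thought the two neighbouring chlorines would also stabilise charge at the ortho positions. The forecaster judged the methanethiolate to be a soft and only moderately basic nucleophile, and it judged the charge of that anion to be fairly stabilised. The forecaster reasoned that the cost of the barrier would lie mainly in disrupting the ring, and it expected the spreading of charge to offset part of that cost. Where would that leave the barrier? The forecaster inferred a value from this balance. And how should the transition state look? The forecaster pictured a central structure, with C9-S4 stretched beyond its length in the product and Cl1-C9 elongated beyond its length in the substrate.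

Now you can turn to the calculation. The neural network potential OrbMol v2 supplied the structures and energies. Take note of the setting: gas-phase free energy (low modes treated after Grimme, at 298 K and 1 atm), with barriers counted from the two partners' complex, unless noted.

How high is the barrier? The step carries a barrier of 5.1 kcal/mol. The blind forecast of 13.0 kcal/mol for the barrier was 7.9 kcal/mol too high. For the step as a whole, the computation returns a reaction energy of -27.0 kcal/mol, from start to end of the path, with the products together as one complex. The path began from a single initial conformer.

What do the two bonds look like at the saddle point? The charges and the Wiberg bond orders were computed with GFN2-xTB. In that structure you meet a C9-S4 bond order of 0.30 in the transition structure and a Cl1-C9 bond order of 0.96.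

Next, the forming bond. In the product you find C9-S4 at 1.77 Å in the path's last minimum. The optimised saddle point has C9-S4 of length 2.49 Å at the saddle. The forecast of 2.10 Å for C9-S4 lay 0.39 Å too short.

And the breaking bond? The substrate side shows a Cl1-C9 distance of 1.72 Å in the path's first minimum. The saddle point has Cl1-C9 measuring 1.76 Å at the saddle point. The guess of 2.00 Å for Cl1-C9 was 0.24 Å too long. The potential imitates ωB97M-V with def2-TZVPD. The energy of the saddle point was lowered by three tenths of a kcal/mol, to agree with DFT on like steps.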